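Notes to self on `Cl[c:4]1o[cH:8][cH:6][cH:2]1.O=C/[CH:5]=[CH:1]/c1ccco1>>O=C[C@@H:5]1[C@:4]2(Cl)O[C@@H:8]([CH:6]=[CH:2]2)[C@H:1]1c1ccco1`. Start with what sits where. In `Cl[c:4]1o[cH:8][cH:6][cH:2]1` the chlorine stands on C4, next to the ring oxygen; C8, on the other side of that oxygen, carries only hydrogen, and C2 and C6 lie between them. In `O=C/[CH:5]=[CH:1]/c1ccco1` the aldehyde group hangs on C5 and a furyl ring on C1, the two being trans across the double bond as drawn.

Bond bookkeeping from the drawings. C4-C5 forms and C8-C1 forms. That joins the chlorinated carbon to the carbon that bears the aldehyde, and the unsubstituted furan carbon to the one that bears the furyl ring. C4-C2 drops to a single bond, C6-C8 drops to a single bond, C5-C1 drops to a single bond, and C2-C6 rises to a double bond. The product `O=C[C@H:5]1[C@H:1](c2ccco2)[C@@H:8]2[CH:6]=[CH:2][C@@:4]1(Cl)O2` keeps the former furan oxygen as a bridge between C4 and C8. At the saddle point the reacting atoms form a ring of six atoms, and the approach is exo.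

The saddle point and the minima on both sides were optimised at B3LYP-D3(BJ)/def2-SVP, in the gas phase. Every other level here is a single point on those same structures. Convention for these notes: energies are given in electronic energy at B3LYP-D3(BJ)/def2-SVP in the gas phase, unless something else is named, and a barrier is counted from the separated molecules.

Open questions. How much does the barrier depend on which of the three levels evaluates it? In which direction does each change of level shift it? And does the reaction energy keep its sign across the levels?

Shifts before absolute values. Same functional with the other basis set: in electronic energy in the gas phase, the change from B3LYP-D3(BJ)/def2-SVP to B3LYP-D3(BJ)/def2-TZVP//B3LYP-D3(BJ)/def2-SVP raises the barrier, counted from the separated molecules, by 5.2 kcal/mol. Then the third level: in electronic energy in the gas phase, the change from B3LYP-D3(BJ)/def2-SVP to ωB97M-V/def2-TZVP//B3LYP-D3(BJ)/def2-SVP raises the barrier, counted from the separated molecules, by 2.0 kcal/mol.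

Now the barriers, in the same order: with the saddle point and the minima on both sides kept as optimised at B3LYP-D3(BJ)/def2-SVP, the barrier in electronic energy above the separated molecules in the gas phase comes to 19.3 kcal/mol at B3LYP-D3(BJ)/def2-SVP, 24.5 kcal/mol at B3LYP-D3(BJ)/def2-TZVP and 21.4 kcal/mol at ωB97M-V/def2-TZVP.

Reaction energies, kept apart from the barriers. For the geometry's own level the calculation finds a -3.1 kcal/mol reaction energy in electronic energy between the separate, relaxed molecules of the two sides at B3LYP-D3(BJ)/def2-SVP in the gas phase. Next in the order stands a 3.2 kcal/mol reaction energy in electronic energy between the separate, relaxed molecules of the two sides at B3LYP-D3(BJ)/def2-TZVP//B3LYP-D3(BJ)/def2-SVP in the gas phase. The third single point yields a -10.0 kcal/mol reaction energy in electronic energy between the separate, relaxed molecules of the two sides at ωB97M-V/def2-TZVP//B3LYP-D3(BJ)/def2-SVP in the gas phase.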